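What barrier does the step `C/C(F)=[C:5](/[NH2+:3]c1ccc(C#N)cc1)[O-:7].[OH2:2]>>C/C(F)=[C:5](/[NH:3]c1ccc(C#N)cc1)[OH:7].[OH2:2]` face, and what does its transition state look like?

The forecaster pictured a zwitterion that would relax through a water bridge into a neutral tautomer. The step drawn here, read from left to right, is a proton transfer step of an addition of a nitrogen nucleophile to a heterocumulene (the proton moves in the zwitterion over one relay molecule). Partner A is `C/C(F)=[C:5](\[O-:7])[NH2+:3]c1ccc(C#N)cc1`, which bears N3, C5, H3 and O7, and partner B is `[OH2:2]`, which bears O2 and H2.

As drawn, N3 carries the formal positive charge, H3 and the aryl ring with its para cyano group, while O7 on C5 carries the formal negative charge. C5 is doubly bonded to the carbon that bears fluorine and a methyl group. On the product side the former H2 stands on O7, N3 has lost H3, and the water molecule holds H3 where it held H2. The bonds H3-O2 and O7-H2 form, and H3-N3 and O2-H2 break, all in the same step.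

The forecaster reasoned that the cyano group would make N3 a poor holder of its proton. It argued that the H3-N3 bond would therefore be very acidic. It judged O7 to be a reasonable base. The forecaster concluded that pulling the two charges back together would be clearly downhill. The barrier should then be largely the cost of reorganising the contacts along the water bridge and of shortening the distances between the heavy atoms. The H3-N3 bond should be only moderately stretched at the transition state. The forecaster expected the O7-H2 distance to be still long, with H2 largely on the water oxygen. The forecaster inferred that the transition state would be early because the step would be exothermic.

On the nitrogen side of the relay, the optimised structures have an H3-N3 distance of 1.04 Å at the reactant end of the path and an H3-N3 distance of 1.27 Å at the transition state. The forecast of 1.22 Å for H3-N3 was 0.05 Å too short, which counts as a hit. On the oxygen side that receives H2, the computed path has an O7-H2 distance of 0.99 Å at the product end of the path and an O7-H2 distance of 1.33 Å at the transition state. The forecast of 1.38 Å for O7-H2 was 0.05 Å too long, which counts as a hit. O2 stands between these two sites in the relay. Around it the geometry has an H3-O2 distance of 1.25 Å and an O2-H2 distance of 1.12 Å. For comparison, the ends of the path hold an H3-O2 distance of 0.97 Å at the product end of the path and an O2-H2 distance of 0.99 Å at the reactant end of the path.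

The next question is the height of the climb. Unless something else is named, an energy here is an electronic energy at ωB97M-V/def2-TZVP on geometries from B3LYP-D3(BJ)/ma-def2-SVP (with p functions on hydrogen) in a conductor-like polarizable continuum model of water, and a barrier is counted from the complex of the two partners; the geometries were optimised in that medium too. Over the whole step the calculation gives a -15.5 kcal/mol reaction energy in electronic energy between the minima at the two ends of the path at ωB97M-V/def2-TZVP//B3LYP-D3(BJ)/ma-def2-SVP (with p functions on hydrogen) in a conductor-like polarizable continuum model of water. For the climb to the transition state, keeping the structures of the saddle point and of the minima on both sides as B3LYP-D3(BJ)/ma-def2-SVP (with p functions on hydrogen) gave them, the barrier in electronic energy above the complex of the two partners in a conductor-like polarizable continuum model of water is 6.1 kcal/mol at B3LYP-D3(BJ)/ma-def2-SVP (with p functions on hydrogen), 5.9 kcal/mol at M06-2X/def2-TZVP, 4.7 kcal/mol at PBE0-D3(BJ)/def2-TZVP, 8.1 kcal/mol at ωB97X-D/def2-TZVP and 7.4 kcal/mol at ωB97M-V/def2-TZVP. The blind forecast of 4.0 kcal/mol for the barrier in electronic energy above the complex of the two partners at ωB97M-V/def2-TZVP//B3LYP-D3(BJ)/ma-def2-SVP (with p functions on hydrogen) in a conductor-like polarizable continuum model of water was 3.4 kcal/mol too low.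

What does the climb cost each partner? Split between the two, the electronic distortion energy of partner B at B3LYP-D3(BJ)/ma-def2-SVP (with p functions on hydrogen) in a conductor-like polarizable continuum model of water, 10.7 kcal/mol, is smaller than that of partner A, 20.9 kcal/mol. Beside these two figures stands an electronic interaction energy of -33.2 kcal/mol between the two distorted partners at the transition state at B3LYP-D3(BJ)/ma-def2-SVP (with p functions on hydrogen) in a conductor-like polarizable continuum model of water. The frontier orbitals come next: one pairing gives a gap of 6.5 eV from the HOMO of partner A to the LUMO of partner B at B3LYP-D3(BJ)/ma-def2-SVP (with p functions on hydrogen), and the opposite pairing gives a gap of 6.7 eV from the HOMO of partner B to the LUMO of partner A at B3LYP-D3(BJ)/ma-def2-SVP (with p functions on hydrogen).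

How much charge has moved between the partners? Charges are IAO charges and bond orders are Wiberg bond orders in the IAO basis, at B3LYP-D3(BJ)/ma-def2-SVP (with p functions on hydrogen). Partner A has taken up 0.06 e of charge at the transition state, and partner B has given up 0.06 e of charge at the transition state. The water oxygen carries -0.75 e on O2 at the reactant end of the path and -0.66 e on O2 at the transition state.

How far have the four bonds come at the transition state? For the proton H3, H3-N3 has made 42% of its change in bond order, and H3-O2 has made 43% of its change in bond order. For the proton H2, O2-H2 has made 35% of its change in bond order, and O7-H2 has made 36% of its change in bond order. The four forming and breaking bonds have made 39% of their change in bond order on average. For the relay as a whole, the calculation has a synchronicity of 0.95 at the transition state, and the path runs in one stage. The blind forecast that the transition state would be early holds: the transition state is early.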